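A forecaster saw the structures of one step and the bonds that change, and it saw no computed number. The reaction as drawn is `C1CCCCN1c1ccc(cc1)/[CH:3]=[CH:7]/C(c1ccc(s1)Cl)=O.COC(C[S-:2])=O>>c1c(ccc(c1)N1CCCCC1)[C@@H:3](/[CH:7]=C(/[O-])c1sc(Cl)cc1)[S:2]CC(OC)=O`.

The reaction is a conjugate addition of a thiolate to an unsaturated carbonyl compound.

In the substrate, C3 carries a benzene ring with a piperidine nitrogen at its para position. C7 links C3 to the carbonyl carbon, which also bears a chlorothiophene ring. The thioglycolate thiolate carries its negative charge on S2, and S2 sits on a methylene group that also bears the methyl ester group. C3-S2 forms in this step, C7-C3 becomes a single bond, the bond from C7 to the carbonyl carbon becomes double, and that carbon's bond to oxygen becomes single. In the product, C3 is a stereocentre bearing S2, the aryl ring and C7, and the negative charge stands on the oxygen of an enolate.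

The forecaster reasoned that a polarisable thiolate and an acceptor with a low-lying empty orbital should keep the intrinsic barrier down. It expected the piperidine nitrogen to push electron density through the ring into the enone. The forecaster thought this push-pull conjugation would stabilise the substrate and make C3 less electrophilic. It reasoned that this conjugation should be lost on addition and should raise the barrier. The forecaster expected the chlorothiophene ring to lower the barrier somewhat, in the mistaken belief that it helps delocalise the developing enolate charge, which resonance shares only between C7 and the oxygen. The ester group was thought to make the thiolate a little less reactive. For the geometry, the forecaster assumed the step not to be strongly exothermic. It expected a transition state central to slightly early in character. It reasoned that the forming C3-S2 bond should there be long compared with its final length.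

The scale is gas-phase electronic energy, from the partners' complex. The origin of the geometries and energies is OrbMol v2, which is a neural network potential. The potential stands in for ωB97M-V in def2-TZVPD. A small network trained on related steps at the potential's target DFT level corrected both geometries and energies.

In the calculation the step has a 7.3 kcal/mol barrier. The blind guess of 9.0 kcal/mol for the barrier came out 1.7 kcal/mol too high. The energy balance of the step is a 6.0 kcal/mol reaction energy, from the first minimum to the last. The start is one located arrangement of the partners, in one conformer, which need not be the lowest.

Bond orders (Wiberg) and charges are those of GFN2-xTB. The thioglycolate thiolate has given up electron density at the saddle point, and the substrate has taken up electron density at the transition state. The calculated structure carries a bond order of 0.45 for C3-S2 in the transition structure and a bond order of 1.38 for C7-C3.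

The new carbon-sulfur bond appears with a C3-S2 separation of 1.97 Å at the product end. The corresponding distance is C3-S2 at 2.29 Å at the saddle. The guess of 2.40 Å for C3-S2 proved 0.11 Å too long.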